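Start from the reactant `C/C=C/[C:7](N)=[O+:3]\[O-:1]`. C7 carries three things: an amino group, a propenyl chain whose double bond stands next to it, and a double bond to O3. O3 bears a formal positive charge and is singly bonded to the terminal oxygen O1, which bears the formal negative charge. O1 has no other neighbour.

The product is `C/C=C/[C:7]1(N)[O:1][O:3]1`. Here C7 is bonded to both oxygens, and the two oxygens are still bonded to each other, so a ring of three atoms has closed: C7, O1 and O3. The amino group and the propenyl chain remain on C7, and both formal charges are gone.

Two bonds are involved. C7-O1 forms. C7-O3 drops to a single bond. The oxygen-oxygen link is drawn single on both sides, and the reacting atoms make up a ring of three atoms at the transition state as well.

Several things are open. Where on the path does the transition state lie, measured against the change of the bonds? How high is it? How long is C7-O1, and what is its bond order, at points along the way? Does the path have one stage or several?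

Two conventions are needed to follow the path. On the bonds, bond orders are Wiberg bond orders in the IAO basis. On the energies, what follows is electronic energy at B3LYP-D3(BJ)/def2-SVP in the gas phase wherever nothing else is named, with each barrier counted from the minimum at the reactant end of the path.

Take the number of stages as the opening question. According to the calculation, the path runs in one stage. There is then one saddle point to locate.

Where does it stand? The calculation finds that the transition state comes at 0% of the stretch of the path in which the bonds change. In terms of bond progress, judged by how far the bond changes have come, the transition state is early.

How high is it? The calculation gives a barrier in electronic energy above the minimum at the reactant end of the path at B3LYP-D3(BJ)/def2-SVP in the gas phase that comes to 13.3 kcal/mol. On the same geometries, a second method gives a barrier in electronic energy above the minimum at the reactant end of the path at ωB97M-V/def2-TZVP//B3LYP-D3(BJ)/def2-SVP in the gas phase that comes to 10.7 kcal/mol.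

Now walk from the saddle point toward the ring. The thing to watch is the distance between the terminal oxygen and the carbon that holds the amino group, along with the bond order between them. At one point on the product side of the saddle point the calculation places the molecule as follows: 24% into the stretch of the path in which the bonds change, the electronic energy at B3LYP-D3(BJ)/def2-SVP in the gas phase stands at 11.7 kcal/mol above the minimum at the reactant end of the path; C7-O1 is 1.95 Å long (bond order 0.33).

At what point is the new bond midway through its change? By the calculated bond orders, C7-O1 reaches half of its change at 52% of the stretch of the path in which the bonds change.

Beyond that mark, the question is where the energy stands relative to the open reactant, and what the ring-closing contact looks like there. The calculation finds that 74% into the stretch of the path in which the bonds change, the electronic energy at B3LYP-D3(BJ)/def2-SVP in the gas phase stands at -1.2 kcal/mol above the minimum at the reactant end of the path; C7-O1 is 1.61 Å long (bond order 0.67).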